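The bonds that have to be made and broken stand in the reaction as drawn, `[CH:7]#[N+:9][S-:1].FC(F)(F)/[N:6]=[CH:4]/c1ccccc1>>FC(F)(F)[N:6]1[CH:7]=[N:9][S:1][C@H:4]1c1ccccc1`: C7-N6 and S1-C4 are the new ones, and no pair of bonded atoms comes apart.

The step drawn here, read from left to right, is a 1,3-dipolar cycloaddition of a nitrile sulfide to an imine.

What does each molecule on the left side bring? The nitrile sulfide is a chain of three heavy atoms, C7, N9 and S1. It is drawn with a positive formal charge on N9, a negative formal charge on S1 and one hydrogen on C7. The imine has its double bond between N6 and C4. The trifluoromethyl group stands on N6, and the phenyl group and one hydrogen stand on C4.

Which atoms do the new bonds join? C7-N6 links the carbon of the nitrile sulfide to the imine nitrogen. S1-C4 links the sulfur of the nitrile sulfide to the imine carbon.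

What becomes of the multiple bonds? C7-N9 is drawn as a triple bond on the left side and as a double bond on the right side. N6-C4 drops to a single bond.

What stands on the right side? The product is one molecule with a five-membered ring that holds one sulfur, two nitrogens and two carbons. It carries no formal charge. C4 is a stereocentre in the product, drawn with one configuration.

Both reaction energies are differences between the separate, relaxed molecules of the two sides, product side less reactant side; throughout this class two molecules become one; geometries, harmonic frequencies and energies are all computed at B3LYP-D3(BJ)/def2-SVP in the gas phase.

For this step the calculation gives a reaction energy of -38.8 kcal/mol in electronic energy and of -34.7 kcal/mol with zero-point energy: its correction is +4.1 kcal/mol.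

The correction is a change in zero-point energy, the energy that every vibration keeps even at absolute zero: where two molecules join, part of their translation and rotation turns into new vibrations, which add to the product side's zero-point energy.

Over 22,029 computed steps of every class in which two molecules become one (up to 28 non-hydrogen atoms), the corrections centre on a median of +4.5 kcal/mol, with four in five between +3.4 kcal/mol and +5.6 kcal/mol; for a similar step of a class not counted here: add 4.5 kcal/mol to its electronic reaction energy; margin 1.1 kcal/mol. That margin comes from the classes counted, most of them cycloadditions, and holds less often outside them.

For the 69 steps counted in this class alone the correction has a median of +3.9 kcal/mol and spans +3.4 kcal/mol to +4.7 kcal/mol in four cases of five; this step lies inside that range.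

The reaction energy with zero-point energy of a further step of this class is estimated by its electronic reaction energy plus 3.9 kcal/mol, the margin being 0.8 kcal/mol (how far that range reaches from its median); both margins are on the correction between the two kinds of energy, neither on the level's own error.

This step by the coarser rule: -34.3 kcal/mol, against -34.7 kcal/mol from the calculation, a gap of 0.4 kcal/mol, inside that rule's margin of 1.1 kcal/mol.

Worked with the class's median, -38.8 kcal/mol plus 3.9 kcal/mol comes to -34.9 kcal/mol, 0.2 kcal/mol from the computed -34.7 kcal/mol, inside the class's margin of 0.8 kcal/mol; the nearer estimate is the class's.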